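Let us put the two partners on the board and look at what sits where. In `[O-:8][N+:7]#[C:2]Br`, bromine sits directly on C2, and C2 is joined to N7, which carries O8. In `[CH2:6]=[CH:5]C(=O)C(C)(C)C`, C5 bears a carbonyl group with a tert-butyl group behind it, while C6 is a bare methylene end.

As drawn, from left to right, this step is a 1,3-dipolar cycloaddition of a nitrile oxide to an alkene.

Reading the drawing, we see C2-C5 and O8-C6 as the new bonds. C5-C6 drops to a single bond, C2-N7 drops to a double bond, and the product holds a ring of five atoms.

What height of climb do we pencil in from the structures alone? The forecaster reasoned that bromine on C2 should make the dipole a good electrophile at that carbon. It judged the orientation drawn to be the less favoured one. It expected some cost from bringing the bromine next to the acyl and tert-butyl groups. The forecaster concluded that the barrier should be somewhat above that of the other orientation. The forecaster reasoned that turning pi bonds into sigma bonds should release a great deal of energy, and that lost conjugation between the carbonyl and the former alkene would take some of it back.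

Now we need a convention for the count: the level is ωB97M-V/def2-TZVP//B3LYP-D3(BJ)/def2-SVP in the gas phase and the energies are given in electronic energy, unless something else is named; a barrier is counted from the separated molecules. For the saddle point, the calculation gives a barrier in electronic energy above the separated molecules at ωB97M-V/def2-TZVP//B3LYP-D3(BJ)/def2-SVP in the gas phase that comes to 9.6 kcal/mol. The blind forecast of 13.0 kcal/mol for the barrier in electronic energy above the separated molecules at ωB97M-V/def2-TZVP//B3LYP-D3(BJ)/def2-SVP in the gas phase was 3.4 kcal/mol too high. For the step as a whole, we write down a reaction energy in electronic energy between the separate, relaxed molecules of the two sides at ωB97M-V/def2-TZVP//B3LYP-D3(BJ)/def2-SVP in the gas phase that comes to -54.9 kcal/mol. The blind forecast of -47.0 kcal/mol for the reaction energy in electronic energy between the separate, relaxed molecules of the two sides at ωB97M-V/def2-TZVP//B3LYP-D3(BJ)/def2-SVP in the gas phase was 7.9 kcal/mol too high.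

Next, we move the zero. The two partners form a complex, and from that minimum we have a barrier in electronic energy above the complex of the two partners at ωB97M-V/def2-TZVP//B3LYP-D3(BJ)/def2-SVP in the gas phase that comes to 13.9 kcal/mol. Let us ask how far apart the two zeros lie for the level of the geometries. Counted from the complex of the two partners the barrier in electronic energy at B3LYP-D3(BJ)/def2-SVP in the gas phase is 6.6 kcal/mol higher than counted from the separated molecules. Keep basis-set superposition in mind: with a double-zeta basis, partners that sit close use each other's basis functions, so the complex and the saddle point both come out a few kcal/mol too low relative to the separated molecules.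

Now we hold the saddle point and the minima as they stand, and we swap the method. We start from the geometry's own level, with a barrier in electronic energy above the separated molecules at B3LYP-D3(BJ)/def2-SVP in the gas phase that comes to 4.6 kcal/mol. Swapping the basis set one way, going from B3LYP-D3(BJ)/def2-SVP to B3LYP-D3(BJ)/6-31G(d)//B3LYP-D3(BJ)/def2-SVP, in electronic energy in the gas phase, lowers the barrier, counted from the separated molecules, by 2.2 kcal/mol. Swapping it the other way, going from B3LYP-D3(BJ)/def2-SVP to B3LYP-D3(BJ)/def2-TZVP//B3LYP-D3(BJ)/def2-SVP, in electronic energy in the gas phase, raises the barrier, counted from the separated molecules, by 2.1 kcal/mol. Changing the functional too, going from B3LYP-D3(BJ)/def2-SVP to PBE0-D3(BJ)/def2-TZVP//B3LYP-D3(BJ)/def2-SVP, in electronic energy in the gas phase, raises the barrier, counted from the separated molecules, by 2.4 kcal/mol.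

Last on the board come the continuum media. Going from the gas phase to a conductor-like polarizable continuum model of acetonitrile at B3LYP-D3(BJ)/def2-SVP, in electronic energy, raises the barrier, counted from the separated molecules, by 1.8 kcal/mol. With the other model of that solvent, going from the gas phase to the SMD (solvation model based on density) continuum model of acetonitrile at B3LYP-D3(BJ)/def2-SVP, in electronic energy, raises the barrier, counted from the separated molecules, by 1.2 kcal/mol. And for toluene, going from the gas phase to the SMD (solvation model based on density) continuum model of toluene at B3LYP-D3(BJ)/def2-SVP, in electronic energy, raises the barrier, counted from the separated molecules, by 1.2 kcal/mol.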